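`[CH:6]#[C:2]C(F)(F)F` is a terminal alkyne: C2 carries the trifluoromethyl group, and C6, the other alkyne carbon, carries a single hydrogen. `C[B:1](Cl)[Cl:4]` is a dichloroborane: B1 is three-coordinate, bonded to a methyl group and two chlorine atoms, one of them labelled Cl4. The reaction as drawn is `FC(F)(F)[C:2]#[CH:6].C[B:1](Cl)[Cl:4]>>C[B:1](Cl)/[CH:6]=[C:2](/C(F)(F)F)[Cl:4]`. The step drawn here, read from left to right, is a haloboration of an alkyne, boron and the halogen adding to one side over four centres. The four centres are C6 and C2 of the alkyne and B1 and Cl4 of the borane. The boron end of the borane joins the terminal carbon, and the chlorine end joins the carbon that carries the trifluoromethyl group. B1-Cl4 breaks, and C6-B1 and C2-Cl4 are the new bonds of `C[B:1](Cl)/[CH:6]=[C:2](\[Cl:4])C(F)(F)F`, an alkenylborane in which C6 bears boron and hydrogen, C2 bears chlorine and the trifluoromethyl group, and C6-C2 is a double bond. As drawn, B1 and Cl4 stand cis across that double bond. On geometries from B3LYP-D3(BJ)/def2-SVP throughout: electronic energies in the gas phase, with barriers from the separated molecules. This step's barrier reads 26.3 kcal/mol at B3LYP/def2-SVP and 19.7 kcal/mol at B3LYP-D3(BJ)/def2-SVP, a move by -6.6 kcal/mol. Of its class 53 steps are computed alike: for them that move has a median of -8.0 kcal/mol, and eight of ten lie between -10.4 kcal/mol and -6.1 kcal/mol: this step lies inside that span. The barrier at B3LYP-D3(BJ)/def2-SVP of a next step computed alike is estimated by its barrier at B3LYP/def2-SVP with the class's median added, give or take 2.4 kcal/mol: it held in eight of ten or more of these steps. If nothing is added, this step's barrier at B3LYP/def2-SVP is 6.6 kcal/mol off the one at B3LYP-D3(BJ)/def2-SVP; once the median is added the distance is 1.4 kcal/mol (the sum: 18.3 kcal/mol): within the allowance. This step does not belong to the 53 steps counted.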